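`FC(F)(F)[C:8]([CH:5]=[CH2:6])=[CH2:7].FC[CH:1]=[O:9]`

Two groups flank the reacting atoms in this step. A trifluoromethyl group sits on C8, the inner diene carbon bonded to both C5 and C7, and a fluoromethyl group sits on C1, the aldehyde carbon double-bonded to O9. The reaction as drawn is `FC(F)(F)[C:8]([CH:5]=[CH2:6])=[CH2:7].FC[CH:1]=[O:9]>>FC[C@@H:1]1[CH2:6][CH:5]=[C:8](C(F)(F)F)[CH2:7][O:9]1`. The step drawn here, read from left to right, is a hetero-Diels-Alder reaction of a diene with a heterodienophile. The new bonds C6-C1 and C7-O9 form and close a six-membered ring. C5-C8 rises to a double bond, while C6-C5, C8-C7 and C1-O9 each drop to a single bond.

The forecaster reasoned that two pi bonds would be traded for two sigma bonds, which should make the step clearly downhill. It expected a carbonyl pi bond to be a stronger one to give up than an alkene pi bond, so the energy released should be smaller than in the all-carbon case. Neither substituent should change this much. For the barrier, the forecaster reasoned that the aldehyde would be the electron-poor partner and the diene the electron-rich one. The trifluoromethyl group on C8 should work against the reaction by pulling density out of the diene, which should raise the barrier relative to the unsubstituted diene. The fluoromethyl group on C1 should slightly sharpen the electrophilicity of the aldehyde, and it should pull the other way more weakly.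

Here the level is ωB97M-V/def2-TZVP//B3LYP-D3(BJ)/def2-SVP in the gas phase, energies are told in electronic energy and a barrier is measured from the separated molecules, save where something else is named. The calculation gives, for the exo transition state, a 22.7 kcal/mol barrier at ωB97M-V/def2-TZVP//B3LYP-D3(BJ)/def2-SVP in the gas phase, in electronic energy, above the separated molecules. The blind forecast of 26.5 kcal/mol for the barrier in electronic energy above the separated molecules at ωB97M-V/def2-TZVP//B3LYP-D3(BJ)/def2-SVP in the gas phase turned out 3.8 kcal/mol too high.

One saddle point carries several barriers, one for each kind of energy. Zero-point energy brings a 24.9 kcal/mol barrier at ωB97M-V/def2-TZVP//B3LYP-D3(BJ)/def2-SVP in the gas phase, in electronic energy with zero-point energy, above the separated molecules. The enthalpy of activation is the enthalpy of the saddle point minus that of the separated molecules, a quantity that takes in zero-point and thermal energy but no entropy term. Enthalpy then stands at a 23.9 kcal/mol barrier at ωB97M-V/def2-TZVP//B3LYP-D3(BJ)/def2-SVP in the gas phase, in enthalpy, above the separated molecules. The harmonic treatment of free energy comes to a 37.2 kcal/mol barrier at ωB97M-V/def2-TZVP//B3LYP-D3(BJ)/def2-SVP in the gas phase, in free energy (harmonic, 1 atm), above the separated molecules. The treatment of low modes gives a 38.2 kcal/mol barrier at ωB97M-V/def2-TZVP//B3LYP-D3(BJ)/def2-SVP in the gas phase, in free energy (low modes after Grimme, 1 atm), above the separated molecules. A change of standard state yields a 36.3 kcal/mol barrier at ωB97M-V/def2-TZVP//B3LYP-D3(BJ)/def2-SVP in the gas phase, in free energy (low modes after Grimme, 1 M), above the separated molecules. The harmonic counterpart is a 35.3 kcal/mol barrier at ωB97M-V/def2-TZVP//B3LYP-D3(BJ)/def2-SVP in the gas phase, in free energy (harmonic, 1 M), above the separated molecules.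

Where the step leads is the remaining question. The path ends at a reaction energy of -29.6 kcal/mol at ωB97M-V/def2-TZVP//B3LYP-D3(BJ)/def2-SVP in the gas phase, in electronic energy, between the minima at the two ends of the path. The geometry method returns a reaction energy of -28.3 kcal/mol at B3LYP-D3(BJ)/def2-SVP in the gas phase, in electronic energy, between the minima at the two ends of the path. The separated molecules give a reaction energy of -32.2 kcal/mol at ωB97M-V/def2-TZVP//B3LYP-D3(BJ)/def2-SVP in the gas phase, in electronic energy, between the separate, relaxed molecules of the two sides. The blind forecast of -27.0 kcal/mol for the reaction energy in electronic energy between the separate, relaxed molecules of the two sides at ωB97M-V/def2-TZVP//B3LYP-D3(BJ)/def2-SVP in the gas phase turned out 5.2 kcal/mol too high.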